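Groups on the reacting atoms, straight off the drawing, for this one: `[CH3:9][OH:6].C/[N:4]=[CH:8]/CC1CCC1>>[CH2:9]=[O:6].C[NH:4][CH2:8]CC1CCC1`. As drawn, from left to right, this step is an uncatalysed transfer of two hydrogens from an alcohol to an imine.

The alcohol is methanol, `[CH3:9][OH:6]`. Its carbon, C9, bears three hydrogens, one of them named H9, and the oxygen O6. O6 bears H6. The two named hydrogens therefore sit on neighbouring atoms, one on carbon and one on oxygen, and C9 carries no group beyond its hydrogens and O6.

The imine is `C/[N:4]=[CH:8]/CC1CCC1`. Its carbon end, C8, bears one hydrogen and a methylene group. Its nitrogen, N4, bears a methyl group. That methylene joins C8 to a ring of four carbons, attached through one ring carbon. Nothing in the ring appears on the list of changing bonds, and the ring is drawn the same on both sides. Both molecules are neutral as drawn, with no formal charge on any atom.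

Now the bonds. Two bonds form, H9-C8 and H6-N4. Two bonds break, H9-C9 and O6-H6. The hydrogen on carbon goes to carbon, and the hydrogen on oxygen goes to nitrogen. C9-O6 rises to a double bond. C8-N4 drops to a single bond.

New on the right-hand side: `[CH2:9]=[O:6]` is formaldehyde, with two hydrogens on C9 and none on O6, and `C[NH:4][CH2:8]CC1CCC1` is a secondary amine, with the former H6 on N4 and with H9 making C8 a methylene carbon.

B3LYP-D3(BJ)/def2-SVP for energies, geometries and harmonic frequencies alike, ideal gases at 298.15 K and 1 atm each; in this class two molecules meet at the saddle point, and barriers count from the separated molecules. A Gibbs free energy of activation adds to the electronic barrier the changes in zero-point energy, thermal enthalpy and, times minus the temperature, entropy. This reaction's barrier: 18.9 kcal/mol in electronic energy, 29.7 kcal/mol in free energy; the correction is +10.8 kcal/mol. The entropy term alone comes to +13.1 kcal/mol: at the saddle point two molecules move as one unit, and free motion has turned into vibration. 76 reactions of the class are counted: their median correction is +10.6 kcal/mol, and four of five run from +10.0 kcal/mol to +12.3 kcal/mol; here it lies inside that range. For a further reaction of the class: its electronic barrier plus 10.6 kcal/mol, margin 1.7 kcal/mol: enough in at least four of five counted reactions. For this reaction the sum is 29.5 kcal/mol, the computed barrier 29.7 kcal/mol: a gap of 0.2 kcal/mol, inside the margin. B3LYP-D3(BJ)/def2-SVP puts this step's electronic barrier too low: on the same geometries ωB97M-V/def2-TZVP gives 29.6 kcal/mol.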